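I start at the reactant end of the path, where each bond stands as drawn. The step is `C1CC1[N+:4](=[CH2:1])[O-:3].O=[N+]([O-])[C:6]1=[CH:8]CCC1>>O=[N+]([O-])[C@@:6]12CCC[C@@H:8]1[CH2:1][N:4](C1CC1)[O:3]2`. The step drawn here, read from left to right, is a 1,3-dipolar cycloaddition of a nitrone to an alkene. The group on the reacting carbon of the ring sits under the dipole's middle atom, and the ring that holds the reacting double bond points away from that atom.

I take the atoms one by one. The nitrone `[CH2:1]=[N+:4]([O-:3])C1CC1` has a methylene end, C1, double-bonded to N4. N4 bears the cyclopropyl group and a formal positive charge. O3 is bonded to N4 and bears a formal negative charge. The alkene `O=[N+]([O-])[C:6]1=[CH:8]CCC1` is a ring of five carbons. C6 bears the nitro group and is double-bonded to C8. C8 bears one hydrogen. The other three ring carbons are methylene groups.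

Now I read off what must change. C1-C8 is a new bond. O3-C6 is a new bond. Each of them joins one atom of the nitrone to one atom of the alkene. C1-N4 drops to a single bond. C8-C6 drops to a single bond. The product `O=[N+]([O-])[C@@:6]12CCC[C@@H:8]1[CH2:1][N:4](C1CC1)[O:3]2` holds a second ring of five atoms. In it, N4 bears the cyclopropyl group, C1 and O3. C6 bears the nitro group, O3 and C8. The formal charges on N4 and O3 are gone. I commit to that reading and fix my terms. By bond order is meant the Wiberg bond order in the IAO basis, by charge the IAO charge. The setting, unless another is named: electronic energy, B3LYP-D3(BJ)/def2-SVP, the gas phase, with a barrier measured from the complex of the two partners.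

Where on the path does the transition state lie? The transition state lies at 41% of the stretch of the path in which the bonds change. For that saddle point the calculation gives a barrier of 11.1 kcal/mol at B3LYP-D3(BJ)/def2-SVP in the gas phase, in electronic energy, above the complex of the two partners. Beside it stands a barrier of 14.5 kcal/mol at ωB97M-V/def2-TZVP//B3LYP-D3(BJ)/def2-SVP in the gas phase, in electronic energy, above the complex of the two partners.

How far have the two forming bonds come at the transition state? At the transition state the two forming bonds stand, on average, at 35% of their change in bond order; under 40% counts as early and over 60% as late, so it is early; the per cent of the stretch measures something else, the place on the way.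

Now I look at C1-C8 and at O3-C6. 49% of the way along the stretch of the path in which the bonds change, the electronic energy at B3LYP-D3(BJ)/def2-SVP in the gas phase lies 10.0 kcal/mol above the complex of the two partners; C1-C8 measures 1.94 Å (bond order 0.60), O3-C6 measures 2.17 Å (0.31).

Do the two new bonds change together or one after the other? Along the path O3-C6 lags behind C1-C8.

Where on the stretch does each of them reach its midpoint? C1-C8 is half changed at 43% of the stretch of the path in which the bonds change, and O3-C6 is half changed at 69% of that stretch. The path runs in one stage.

Again I look at C1-C8 and at O3-C6. 97% of the way along the stretch of the path in which the bonds change, the electronic energy at B3LYP-D3(BJ)/def2-SVP in the gas phase lies 16.7 kcal/mol below the complex of the two partners; C1-C8 measures 1.56 Å (bond order 0.95), O3-C6 measures 1.50 Å (0.89).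

From the point at 97% of that stretch the energy has 8.8 kcal/mol yet to fall to the minimum at the product end of the path. The step carries a -25.5 kcal/mol reaction energy at B3LYP-D3(BJ)/def2-SVP in the gas phase, in electronic energy, between the minima at the two ends of the path.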